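`[C-:3]#[O+:5].[H]/N=[CH:6]\[C:2](N)=N/C`

Student: What has to happen in this step, and how high does its barrier come out from one level of theory to the next?

Tutor: Begin with the bonds. C3-C2 forms and C3-C6 forms, while C2-C6 breaks. Here is the whole reaction with its labels: `[C-:3]#[O+:5].[H]/N=[CH:6]\[C:2](N)=N/C>>[H]/N=[CH:6]\[C:3](=[O:5])/[C:2](N)=N\C`. C3 is the carbon atom of carbon monoxide, `[C-:3]#[O+:5]`, and it carries O5. In the other molecule, `[H]/N=[CH:6]\[C:2](N)=N/C`, C6 is the imine carbon that bears a hydrogen, and C2 is the neighbouring carbon that bears the amino group and the methylimino group. These two carbons are joined directly at the start. In the product, `[H]/N=[CH:6]\[C:3](=[O:5])/[C:2](N)=N\C`, C3 stands between them as a carbonyl carbon, so carbon monoxide has been inserted into the bond that linked C2 and C6.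

At the saddle point, three of the four labelled atoms, C2, C3 and C6, form a ring. O5 lies outside that ring.

The saddle point and the minima on both sides were optimised at B3LYP-D3(BJ)/def2-SVP; every other level is a single point on those geometries. What is open now? How high is the barrier at the level of the geometries? What do the other levels give for it? What does the dispersion term do to it?

One convention comes before any energy: unless something else is named, an energy here is an electronic energy at B3LYP-D3(BJ)/def2-SVP in the gas phase, and a barrier is counted from the separated molecules.

As for the barriers themselves, with the saddle point and the minima on both sides kept as optimised at B3LYP-D3(BJ)/def2-SVP, the barrier in electronic energy above the separated molecules in the gas phase comes to 66.0 kcal/mol at B3LYP-D3(BJ)/def2-SVP, 70.3 kcal/mol at B3LYP/def2-SVP, 78.3 kcal/mol at M06-2X/def2-TZVP and 80.0 kcal/mol at ωB97M-V/def2-TZVP.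

On the dispersion term, the calculation finds that at B3LYP-D3(BJ)/def2-SVP, in electronic energy, the D3(BJ) dispersion term lowers the barrier, counted from the separated molecules, by 4.2 kcal/mol.

Next come the shifts against the geometry's own level. Going from B3LYP-D3(BJ)/def2-SVP to M06-2X/def2-TZVP//B3LYP-D3(BJ)/def2-SVP, in electronic energy in the gas phase, raises the barrier, counted from the separated molecules, by 12.3 kcal/mol. Going from B3LYP-D3(BJ)/def2-SVP to ωB97M-V/def2-TZVP//B3LYP-D3(BJ)/def2-SVP, in electronic energy in the gas phase, raises the barrier, counted from the separated molecules, by 14.0 kcal/mol.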